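Student: When someone quotes the barrier of this cycloaddition, which number do they mean?

Tutor: Start with the drawn structures. The diene `[CH2:1]=[CH:6]/[CH:2]=[CH:5]/F` carries a fluorine on C5, while its other end, C1, is a plain methylene. The enone `C[C:8]1=[CH:7]CCC1=O` is a five-membered ring in which C8 bears a methyl group and sits next to the carbonyl carbon, and C7 bears a hydrogen. Two bonds form, C1-C7 and C5-C8. C1-C6, C2-C5 and C7-C8 each drop to a single bond, and C6-C2 rises to a double bond. The reacting atoms make a ring of six atoms at the endo transition state, and C8 ends up with four carbon neighbours.

From the structures alone, the forecaster reasoned that the carbonyl group next to C7-C8 makes the enone a good partner. It thought that the fluorine helps the diene only weakly. The forecaster expected the methyl group on C8 and the fluorine on C5, meeting at one new bond, to push the barrier somewhat above that of a simple parent cycloaddition. For the reaction energy it expected a strongly downhill trade of two pi bonds for two sigma bonds. The forecaster thought that part of this would be given back by the ring fusion, the new quaternary carbon and the lost conjugation of both fluorine and carbonyl.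

Now a convention is needed: barriers are counted from the separated molecules; unless something else is named they are given in electronic energy, in the gas phase, at ωB97M-V/def2-TZVP//B3LYP-D3(BJ)/def2-SVP. For this saddle point the calculation finds a barrier in electronic energy above the separated molecules at ωB97M-V/def2-TZVP//B3LYP-D3(BJ)/def2-SVP in the gas phase that comes to 21.6 kcal/mol. On the height of the climb, the blind forecast of 24.0 kcal/mol for the barrier in electronic energy above the separated molecules at ωB97M-V/def2-TZVP//B3LYP-D3(BJ)/def2-SVP in the gas phase lies 2.4 kcal/mol over the calculated value. The blind forecast of -33.0 kcal/mol for the reaction energy in electronic energy between the separate, relaxed molecules of the two sides at ωB97M-V/def2-TZVP//B3LYP-D3(BJ)/def2-SVP in the gas phase lies 7.4 kcal/mol over the calculated value.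

That was the bare electronic energy, and other kinds follow. As a start, going from electronic energy to electronic energy with zero-point energy at B3LYP-D3(BJ)/def2-SVP in the gas phase raises the barrier, counted from the separated molecules, by 2.0 kcal/mol. Next, going from electronic energy to enthalpy at B3LYP-D3(BJ)/def2-SVP in the gas phase moves the barrier, counted from the separated molecules, by 0.9 kcal/mol, which counts as about the same. The free energy of activation is the difference in free energy between the saddle point and the starting molecules, with thermal and entropic terms counted at a chosen temperature and standard state. Here going from electronic energy to free energy (harmonic, 1 atm) at B3LYP-D3(BJ)/def2-SVP in the gas phase raises the barrier, counted from the separated molecules, by 15.9 kcal/mol. With the low modes treated otherwise and the standard state changed, the same saddle point has a barrier in free energy (low modes after Grimme, 1 M) above the separated molecules at ωB97M-V/def2-TZVP//B3LYP-D3(BJ)/def2-SVP in the gas phase that comes to 35.9 kcal/mol.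

Then comes the level of theory, on unchanged geometries: the barrier in electronic energy above the separated molecules in the gas phase, always with the saddle point and the minima on both sides as optimised at B3LYP-D3(BJ)/def2-SVP, comes to 14.4 kcal/mol at B3LYP-D3(BJ)/def2-SVP, 16.4 kcal/mol at PBE0-D3(BJ)/def2-TZVP, 22.5 kcal/mol at ωB97X-D/def2-TZVP and 21.6 kcal/mol at ωB97M-V/def2-TZVP. Against the geometry's own level, going from B3LYP-D3(BJ)/def2-SVP to ωB97X-D/def2-TZVP//B3LYP-D3(BJ)/def2-SVP, in electronic energy in the gas phase, raises the barrier, counted from the separated molecules, by 8.1 kcal/mol.

The medium comes at the end. For acetonitrile, going from the gas phase to the SMD (solvation model based on density) continuum model of acetonitrile at B3LYP-D3(BJ)/def2-SVP, in electronic energy, moves the barrier, counted from the separated molecules, by 0.6 kcal/mol, which counts as about the same. For toluene, going from the gas phase to the SMD (solvation model based on density) continuum model of toluene at B3LYP-D3(BJ)/def2-SVP, in electronic energy, moves the barrier, counted from the separated molecules, by 0.6 kcal/mol, which counts as about the same.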